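What sits on or next to the reacting atoms in `CC(=O)N(C)[c:1]1c[c:11]([O:3][CH2:4][CH:7]=[CH2:10])[cH:8][cH:9][cH:6]1`? O3 carries the allyl chain C4, C7, C10 and is bonded to the ring carbon C11. Next to C11 stands C8, which bears only a hydrogen. The acetyl(methyl)amino group stands on C1, para to C8 and meta to C11, so it sits on none of the atoms whose bonds form or break. The partner `C=CCOc1cccc(C2CC2)c1` has a cyclopropyl group on that same ring position, and nothing else in the two molecules differs.

What has to happen is drawn in `CC(=O)N(C)[c:1]1c[c:11]([O:3][CH2:4][CH:7]=[CH2:10])[cH:8][cH:9][cH:6]1>>CC(=O)N(C)[C:1]1=C[C:11](=[O:3])[C@H:8]([CH2:10][CH:7]=[CH2:4])[CH:9]=[CH:6]1`. C8-C10 forms and O3-C4 breaks. C11-O3 rises to a double bond, and so does C4-C7, while C7-C10 drops to a single bond. The same holds for the cyclopropyl partner.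

Can a group this far from the reacting atoms matter at all? The forecaster reasoned that a group meta to O3 would do little to the reactant. It expected the nitrogen lone pair to reach through the ring into the forming double bond at C11, and that donation should stabilise the transition state. The forecaster judged the cyclopropyl group a weak donor that would offer less of the same. The forecaster concluded that the acetyl(methyl)amino member would have the lower barrier, and it guessed a figure for the gap.

Energies are given in electronic energy at ωB97M-V/def2-TZVP//B3LYP-D3(BJ)/def2-SVP in the gas phase and a barrier is counted from the reactant at its lowest located minimum, unless something else is named. The blind forecast that the acetyl(methyl)amino member would have the lower barrier does not hold: the barrier in electronic energy above the reactant at its lowest located minimum at ωB97M-V/def2-TZVP//B3LYP-D3(BJ)/def2-SVP in the gas phase for the acetyl(methyl)amino member, 41.0 kcal/mol, is higher than that for the cyclopropyl member, 39.8 kcal/mol. On the size of the gap, the blind forecast of 1.5 kcal/mol for the gap by which the acetyl(methyl)amino member would lie below the other, both barriers taken in electronic energy above the reactant at its lowest located minimum at ωB97M-V/def2-TZVP//B3LYP-D3(BJ)/def2-SVP in the gas phase, came out 2.7 kcal/mol too large. Put as one difference, the calculation has it that the barrier in electronic energy above the reactant at its lowest located minimum at ωB97M-V/def2-TZVP//B3LYP-D3(BJ)/def2-SVP in the gas phase of the acetyl(methyl)amino member lies 1.2 kcal/mol above that of the cyclopropyl member.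

A gap of energy alone says nothing about the structures, so what do the saddle points look like? One definition must come first: the charges are IAO charges and the bond orders are of Wiberg's kind, in the IAO basis, at B3LYP-D3(BJ)/def2-SVP. Of C8-C10 and O3-C4, which has come further? In the one member, O3-C4 is further along than C8-C10 at the transition state of the acetyl(methyl)amino member, and in the other, O3-C4 is further along than C8-C10 at the transition state of the cyclopropyl member. What about the progress of each bond and the charges on the reacting atoms? Here the two members are about the same in the share of its change in bond order that C8-C10 has made, the share of its change in bond order that O3-C4 has made, the charge on C8, the charge on O3, the charge on C4 and the charge on C10, all at the transition state.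

Where on the path does each saddle point stand? In the calculation, the transition state is central in both members. And where does the step end? For the two products, the reaction energy in electronic energy between the reactant and the product, each at its lowest located minimum at ωB97M-V/def2-TZVP//B3LYP-D3(BJ)/def2-SVP in the gas phase for the cyclopropyl member, 7.9 kcal/mol, and that for the acetyl(methyl)amino member, 8.3 kcal/mol, are about the same.

One check remains: what do the barriers look like at the level of the geometries? There, the barrier in electronic energy above the reactant at its lowest located minimum at B3LYP-D3(BJ)/def2-SVP in the gas phase for the acetyl(methyl)amino member, 35.3 kcal/mol, is higher than that for the cyclopropyl member, 34.1 kcal/mol.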